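Which groups sit on the reacting atoms can be read off the drawing: `C/[CH:7]=[CH:1]/O.C=[C:9](C)[C:5](C)=O>>C=[C:9](C)[C@@H:1](O)[C@H:7](C)[C:5](C)=O`. In the molecule on the left, C1 carries the hydroxyl group and C7 carries a methyl group, and a double bond joins the two. In the molecule on the right, C5 is a carbonyl carbon with a methyl group of its own. Its neighbour C9 bears a second methyl group and a terminal methylene.

Which bonds have to change? Two bonds form, C5-C7 and C9-C1. C5-C9 breaks, and C1-C7 drops to a single bond. The acetyl unit that sat on C9 ends up on C7, and the alkene unit around C9 ends up on C1. The reacting atoms C1, C7, C5 and C9 form a ring of four atoms at the transition state.

What should happen first? The forecaster reasoned from polarity. It expected C7 to be the electron-rich end and C5 the electron-poor one. C7 should then attack C5 in an aldol-like addition. The hydroxyl group on C1 should stabilise the positive charge developing there. The forecaster reasoned that C5-C9 would weaken only once C5 had become tetrahedral. The fragment around C9 should then leave and close onto C1. C5-C7 should accordingly change before C5-C9.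

What would that mean for the transition state? The forecaster expected it to be central, with C5-C7 well along and the other two changes hardly started. The forecaster pictured a single transition state on a path of two distinct stages: addition, then fragmentation and recombination.

And how high should it stand? The methyl group on C5 should make the carbonyl carbon less electrophilic and add to the cost of the addition. The forecaster assumed that nothing would stabilise the separated charges, and it judged the barrier accordingly.

The path itself comes next. Positions on it are given as a share of the stretch in which the bonds change. For the energies, energies are given in electronic energy at B3LYP-D3(BJ)/def2-SVP in the gas phase, unless something else is named, and a barrier is counted from the complex of the two partners. For the bonds, by bond order is meant the Wiberg bond order in the IAO basis, by charge the IAO charge.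

The three bonds to watch are C5-C7, C9-C1 and C5-C9. Here is where the atoms stand near the opening of the stretch: 3% into the stretch of the path in which the bonds change, the electronic energy at B3LYP-D3(BJ)/def2-SVP in the gas phase stands at 19.0 kcal/mol above the complex of the two partners; C5-C7 is 2.28 Å long (bond order 0.12), C9-C1 is 2.53 Å long (0.03), C5-C9 is 1.53 Å long (0.97).

Where does the transition state lie along this stretch? The transition state lies at 51% of the stretch of the path in which the bonds change. The blind forecast that the transition state would be central holds: judged by how far the bond changes have come, the transition state is central. At the transition state, C5-C7 is further along than C5-C9, and at the transition state, C9-C1 is less advanced than C5-C7.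

How high does it stand? The calculation finds a barrier in electronic energy above the complex of the two partners at B3LYP-D3(BJ)/def2-SVP in the gas phase that comes to 62.2 kcal/mol. Beside it stands a barrier in electronic energy above the complex of the two partners at ωB97M-V/def2-TZVP//B3LYP-D3(BJ)/def2-SVP in the gas phase that comes to 65.1 kcal/mol. On the height, the blind forecast of 32.0 kcal/mol for the barrier in electronic energy above the complex of the two partners at B3LYP-D3(BJ)/def2-SVP in the gas phase was 30.2 kcal/mol too low.

Do the bonds change together or one after the other? C5-C7 reaches half of its change at 37% of the stretch of the path in which the bonds change, and C5-C9 reaches half of its change at 57% of that stretch. As for the sequence, the blind forecast that C5-C7 would change before C5-C9 along the path holds: along the path C5-C7 changes before C5-C9. The other forming bond comes next: C9-C1 reaches half of its change at 62% of the stretch of the path in which the bonds change. Along the path C5-C7 changes before C9-C1.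

And the shape of the path as a whole? The blind forecast that the path would run in two stages does not hold: the path has a single stage.

Beyond the transition state, the same three bonds are there to look at: 74% into the stretch of the path in which the bonds change, the electronic energy at B3LYP-D3(BJ)/def2-SVP in the gas phase stands at 43.8 kcal/mol above the complex of the two partners; C5-C7 is 1.56 Å long (bond order 0.90), C9-C1 is 1.97 Å long (0.68), C5-C9 is 2.05 Å long (0.24).

The point at 74% of that stretch is not the path's end: its energy stands 58.3 kcal/mol above the minimum at the product end of the path. The step closes with a -14.5 kcal/mol reaction energy in electronic energy between the minima at the two ends of the path at B3LYP-D3(BJ)/def2-SVP in the gas phase.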